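`[H]/N=[CH:6]/[N:7](C)/[CH:1]=[CH:2]\O`

C6-C2 has to be made and N7-C6 has to be broken in `[H]/N=[CH:6]/[N:7](C)/[CH:1]=[CH:2]\O>>[H]/N=[CH:6]/[CH:2](O)/[CH:1]=[N:7]/C`. By its class are meant the steps of two public data sets, computed anew, that share its pattern of bonds formed, broken and changed in order between the same elements.

As a synthetic chemist I read the reactant from its middle, an open chain built around N7. This is a tertiary nitrogen with three carbon neighbours: a methyl group, C6 and C1. C6 carries one hydrogen and a double bond to a terminal nitrogen, which carries a hydrogen of its own, so this end of the molecule is a formamidine unit. On the other side, C1 carries one hydrogen and a double bond to C2. C2 carries one hydrogen and a hydroxyl group, so that end is an enol, with its oxygen on the carbon remote from N7.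

The job is to take C6 off the nitrogen and put it on the enol carbon that bears the oxygen. C6-C2 forms and N7-C6 breaks. In the chain between them, N7-C1 rises to a double bond and C1-C2 drops to a single bond. At the saddle point, the reacting atoms C6, N7, C1 and C2 form a ring of four atoms. The double bond from C6 to the terminal nitrogen stands on both sides of the reaction. The methyl group stays on N7, the hydroxyl group stays on C2, and every hydrogen stays on the atom that bears it in the reactant, so reactant and product are isomers.

The product `[H]/N=[CH:6]/[CH:2](O)/[CH:1]=[N:7]/C` is again an open chain, and its new bond is C6-C2. C2 is now a saturated carbon bearing a hydrogen, the hydroxyl group, C1 and C6. N7 now bears the methyl group and a double bond to C1, a new imine.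

The geometries come from B3LYP-D3(BJ)/def2-SVP; the barriers, electronic energies in the gas phase, count from the minimum at the reactant end of the path. This step's barrier reads 59.5 kcal/mol at M06-2X/def2-TZVP and 58.6 kcal/mol at ωB97M-V/def2-TZVP, a move by -0.9 kcal/mol. In its class, 196 steps computed alike, the same change comes to -1.6 kcal/mol in the median and to between -2.2 kcal/mol and 0.0 kcal/mol in eight of ten: this step lies inside that span. For a next step of this class computed alike: add the class's median to the barrier at M06-2X/def2-TZVP and allow for 1.6 kcal/mol: in eight of ten or more of these steps the sum lay that near the barrier at ωB97M-V/def2-TZVP. This step's own sum, 57.9 kcal/mol, misses its barrier at ωB97M-V/def2-TZVP by 0.7 kcal/mol: within the allowance; without the median added the miss is 0.9 kcal/mol; this step is one of the 196 steps counted.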